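A: Here is the step as drawn: `C[C:9](=[O:5])[O:6][CH2:4][CH2:8]c1ccoc1>>C[C:9]([OH:5])=[O:6].c1cc([CH:8]=[CH2:4])co1`. C8 carries the furan ring and H8. Next to it, C4 is a methylene carbon bound to O6, and O6 belongs to the acetate, with C9 as its carbonyl carbon and O5 as its carbonyl oxygen.

B: Which bonds must change?

A: H8-O5 forms; H8-C8 and C4-O6 break. C8-C4 gains double-bond character, O6-C9 rises to a double bond, and C9-O5 drops to a single bond. The reacting atoms form a ring of six atoms at the transition state. As drawn, from left to right, this step is an ester pyrolysis (syn elimination of an acid from a carboxylic or carbonic ester).

B: What height would one expect from those structures?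

A: The forecaster reasoned that the furan ring on C8 would delocalize negative charge developing there. It expected the forming alkene to gain from conjugation with that ring. The forecaster judged that primary C4 would give little cationic stabilization. It concluded that the barrier should sit a little below that of a simple primary acetate.

B: And the energy of reaction?

A: The forecaster expected the elimination to be mildly endothermic on electronic energy. It reasoned that conjugation of the new vinyl group with the furan ring should offset part of that.

B: Then to the calculation. What convention do its energies follow?

A: Barriers are counted from the reactant at its lowest located minimum; unless something else is named they are given in electronic energy, in the gas phase, at ωB97M-V/def2-TZVP//B3LYP-D3(BJ)/def2-SVP.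

B: How high is the saddle point?

A: The calculation gives a barrier in electronic energy above the reactant at its lowest located minimum at ωB97M-V/def2-TZVP//B3LYP-D3(BJ)/def2-SVP in the gas phase that comes to 50.7 kcal/mol. The blind forecast of 42.0 kcal/mol for the barrier in electronic energy above the reactant at its lowest located minimum at ωB97M-V/def2-TZVP//B3LYP-D3(BJ)/def2-SVP in the gas phase was 8.7 kcal/mol too low.

B: That is the bare electronic energy. What comes next among the kinds of energy?

A: First comes a barrier in electronic energy with zero-point energy above the reactant at its lowest located minimum at ωB97M-V/def2-TZVP//B3LYP-D3(BJ)/def2-SVP in the gas phase that comes to 45.9 kcal/mol. Then comes a barrier in enthalpy above the reactant at its lowest located minimum at ωB97M-V/def2-TZVP//B3LYP-D3(BJ)/def2-SVP in the gas phase that comes to 45.9 kcal/mol.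

B: And what is the free energy of activation?

A: It is the height of the saddle point over the reactant that enters the rate of the step. The harmonic treatment yields a barrier in free energy (harmonic, 1 atm) above the reactant at its lowest located minimum at ωB97M-V/def2-TZVP//B3LYP-D3(BJ)/def2-SVP in the gas phase that comes to 46.0 kcal/mol.

B: What of the low modes and the standard state?

A: The treatment of low modes brings a barrier in free energy (low modes after Grimme, 1 atm) above the reactant at its lowest located minimum at ωB97M-V/def2-TZVP//B3LYP-D3(BJ)/def2-SVP in the gas phase that comes to 46.0 kcal/mol. The change of standard state brings a barrier in free energy (harmonic, 1 M) above the reactant at its lowest located minimum at ωB97M-V/def2-TZVP//B3LYP-D3(BJ)/def2-SVP in the gas phase that comes to 46.0 kcal/mol. With both changes we reach a barrier in free energy (low modes after Grimme, 1 M) above the reactant at its lowest located minimum at ωB97M-V/def2-TZVP//B3LYP-D3(BJ)/def2-SVP in the gas phase that comes to 46.0 kcal/mol.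

B: What do other levels give on the same geometries?

A: On the geometries optimised at B3LYP-D3(BJ)/def2-SVP, the saddle point's and those of the minima on both sides, the barrier in electronic energy above the reactant at its lowest located minimum in the gas phase comes to 46.7 kcal/mol at B3LYP-D3(BJ)/def2-SVP, 52.6 kcal/mol at M06-2X/def2-TZVP, 48.1 kcal/mol at PBE0-D3(BJ)/def2-SVP, 50.6 kcal/mol at ωB97X-D/def2-TZVP and 50.7 kcal/mol at ωB97M-V/def2-TZVP.

B: And the shifts against the level of the geometries?

A: Going from B3LYP-D3(BJ)/def2-SVP to M06-2X/def2-TZVP//B3LYP-D3(BJ)/def2-SVP, in electronic energy in the gas phase, raises the barrier, counted from the reactant at its lowest located minimum, by 5.9 kcal/mol. Next, going from B3LYP-D3(BJ)/def2-SVP to PBE0-D3(BJ)/def2-SVP//B3LYP-D3(BJ)/def2-SVP, in electronic energy in the gas phase, raises the barrier, counted from the reactant at its lowest located minimum, by 1.4 kcal/mol. Then, going from B3LYP-D3(BJ)/def2-SVP to ωB97X-D/def2-TZVP//B3LYP-D3(BJ)/def2-SVP, in electronic energy in the gas phase, raises the barrier, counted from the reactant at its lowest located minimum, by 3.9 kcal/mol.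

B: Where does the step lead?

A: The step shows a reaction energy of 9.8 kcal/mol in electronic energy between the minima at the two ends of the path at ωB97M-V/def2-TZVP//B3LYP-D3(BJ)/def2-SVP in the gas phase. It shows a reaction energy of 8.8 kcal/mol in electronic energy between the minima at the two ends of the path at B3LYP-D3(BJ)/def2-SVP in the gas phase. It also has a reaction energy of 15.0 kcal/mol in electronic energy between the separate, relaxed molecules of the two sides at ωB97M-V/def2-TZVP//B3LYP-D3(BJ)/def2-SVP in the gas phase. The blind forecast of 10.0 kcal/mol for the reaction energy in electronic energy between the separate, relaxed molecules of the two sides at ωB97M-V/def2-TZVP//B3LYP-D3(BJ)/def2-SVP in the gas phase was 5.0 kcal/mol too low.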